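`O=[C:9]1[CH2:2]/[C:8](=C/c2ccncc2)[O:5]1`

Two bonds have to break, C2-C9 and O5-C8, in `O=[C:9]1[CH2:2]/[C:8](=C/c2ccncc2)[O:5]1>>O=[C:9]=[O:5].C(c1ccncc1)=[C:8]=[CH2:2]`. As drawn, from left to right, this step is a loss of carbon dioxide from a 4-alkylidene beta-lactone to an allene. The reactant `O=[C:9]1[CH2:2]/[C:8](=C/c2ccncc2)[O:5]1` is a four-membered ring made of C9, C2, C8 and O5. C9 is a carbonyl carbon: it carries an oxygen outside the ring by a double bond, and its two ring neighbours are the methylene carbon C2 and the ring oxygen O5. C2 bears two hydrogens and links C9 to C8. C8 is bonded to O5 and C2 and has a double bond to an exocyclic carbon. That exocyclic carbon bears one hydrogen and a pyridine ring, joined through the ring carbon para to the nitrogen. C2-C8 rises to a double bond, and C9-O5 rises to a double bond. C9 now bears two double-bonded oxygens in carbon dioxide, `O=C=O`. C8 is the centre of the allene `[CH2:2]=[C:8]=Cc1ccncc1`, with a double bond on each side, and C2 is its methylene end. Barriers from the reactant at its lowest located minimum, in electronic energy, in the gas phase, on geometries optimised at B3LYP-D3(BJ)/def2-SVP. This step's barrier reads 49.3 kcal/mol at B3LYP-D3(BJ)/def2-SVP and 53.6 kcal/mol at ωB97M-V/def2-TZVP, a move by +4.3 kcal/mol. Over 60 steps of the class, computed alike, that change has a median of +3.9 kcal/mol; its middle eight tenths run from +3.3 kcal/mol to +4.5 kcal/mol: this step lies inside that span. For a next step computed alike expect the barrier at ωB97M-V/def2-TZVP within 0.6 kcal/mol of its barrier at B3LYP-D3(BJ)/def2-SVP plus the class's median: eight of ten or more of the counted steps lay inside. This step's own barriers, 49.3 kcal/mol at B3LYP-D3(BJ)/def2-SVP and 53.6 kcal/mol at ωB97M-V/def2-TZVP, differ by 4.3 kcal/mol; the sum with the median, 53.2 kcal/mol, is 0.4 kcal/mol off, within the allowance. The 60 steps counted include this step.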